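`[Rh+2:6]<-1<-2<-3<-4([O:4]C(=[O:5])C(C)(C)C)(<-[n:2]5c(nc(O)c6c5c(nn6C)C)-c5ccnc[cH:1]5)<-[c-]5(C)[c]1([c]2(C)[c]3(C)[c]54C)C`

Our organic partner is a pyridine attached to a pyrazole-fused pyrimidine, held on rhodium Rh6 through the pyrimidine nitrogen N2, while C1 of the pyridine still carries H1: `[Rh+2:6]<-1<-2<-3<-4([O:4]C(=[O:5])C(C)(C)C)(<-[n:2]5c(nc(O)c6c5c(nn6C)C)-c5ccnc[cH:1]5)<-[c-]5(C)[c]1([c]2(C)[c]3(C)[c]54C)C>>[Rh+2:6]<-1<-2<-3<-4<-5([c:1]6c(-c7[n:2]5c5c(n(nc5C)C)c(n7)O)ccnc6)(<-[O:4]=C(C(C)(C)C)[OH:5])<-[c-]5(C)[c]1(C)[c]2([c]3([c]54C)C)C`. Arrows mark ligand atoms that lend electrons to the metal, and neighbouring carbons with arrows are held side-on as one unit. The ligands on Rh6 at the start include pentamethylcyclopentadienyl and pivalate. We see the pivalate attached only through O4, and the end of the drawing keeps pivalic acid on the metal through its carbonyl oxygen O4. What happens here is a carbon-hydrogen cleavage at rhodium in which a bound carboxylate takes the hydrogen. In the drawing Rh6-C1 and H1-O5 form while C1-H1 breaks. Energies and structures were computed with a neural network potential, OrbMol v2. The complex is a singly charged cation, treated without a counterion. The earlier and later steps of the cycle were not calculated.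

The forecaster saw the drawing, the type of step and a note on the start, and no number. It pictured a crowded three-legged half-sandwich in which the free oxygen O5 could swing toward H1, the tert-butyl group made the carboxylate a fairly strong base, and the positive charge kept the metal electrophilic, which pointed to a concerted, ambiphilic transfer. It judged H1 fairly acidic on the electron-poor pyridine, which pulled the barrier down. The biaryl twist needed to form the metallacycle and the pyrazole methyl pressing against the ring ligand pushed it back up, and it settled on a moderate barrier. It reasoned that trading an anionic oxygen donor for neutral pivalic acid would cost energy in the gas phase, and that the new rhodium-aryl and oxygen-hydrogen bonds would only partly repay it, leaving the step slightly uphill. For the saddle point it pictured a fairly late metal-carbon bond, only slightly longer than the finished one. It wanted C1-H1 clearly stretched, with the hydrogen not yet fully transferred.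

Now we go to the calculation, and we follow the metal first. Rh6-C1 runs from 2.77 Å at the outset to 2.22 Å at the top and to 2.03 Å at the finish. On Rh6-C1 at the saddle point the forecaster said 2.23 Å, which is 0.01 Å too long. Next we follow the migrating hydrogen along its path between the two atoms. At the outset C1-H1 is 1.09 Å, at the top 1.30 Å. The guess of 1.34 Å for C1-H1 at the transition state turned out 0.04 Å too long. H1-O5 is 1.35 Å at the top and 0.98 Å at the finish. The angle C1-H1-O5 measures 167° at the top. We then look around the metal. The angle N2-Rh6-C1 is 76° at the top and 78° at the finish, and the angle O4-Rh6-C1 is 99° at the top. Rh6-O4 is 2.02 Å at the outset, 2.09 Å at the top and 2.16 Å at the finish.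

Then we write up the energies. OrbMol v2 approximates ωB97M-V/def2-TZVPD, and a small network taught at that level on similar steps corrected its electronic energies. Zero-point energy is not part of the electronic energies, and a hydrogen moves in this step. The measure is gas-phase electronic energy, from the starting form. The step takes a climb of 6.2 kcal/mol to the saddle point. The barrier belongs to a single initial conformer. The barrier counts from the form with a free carboxylate arm, not from the chelate. On the barrier the forecaster gave 18.0 kcal/mol, which is 11.8 kcal/mol too high. The second minimum sits 11.0 kcal/mol below the first. We also note 17.2 kcal/mol for the reverse step. The guess for end minus start, 3.0 kcal/mol, turned out 14.0 kcal/mol too high.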